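Drawn with labels, the step is `CC(C)(C)[CH:2]=[N+:9]=[N-:3].FC(F)[C:6]#[CH:1]>>CC(C)(C)[C@H:2]1[N:9]=[N:3][C:6](C(F)F)=[CH:1]1`. On the left, C2 of the diazo compound carries a tert-butyl group and one hydrogen. It is joined to N9, the central nitrogen, which is joined in turn to the terminal nitrogen N3. N9 bears a formal positive charge and N3 a formal negative charge. In the other reactant, C6 carries a difluoromethyl group, C1 carries one hydrogen, and C1-C6 is drawn as a triple bond.

The step drawn here, read from left to right, is a 1,3-dipolar cycloaddition of a diazo compound to an alkyne.

Two bonds form. C2-C1 joins the carbon with the tert-butyl group to the carbon with the hydrogen, and N3-C6 joins the terminal nitrogen to the carbon with the difluoromethyl group. The drawn product holds a ring of five atoms, running C2, N9, N3, C6, C1 and back to C2. C2-N9 drops to a single bond. C1-C6 drops to a double bond. The formal charges on N9 and N3 are gone from the drawing, and C2 now has four different neighbours: the tert-butyl group, the hydrogen, N9 and C1.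

Energies and bond orders enter from here on. What follows is electronic energy at B3LYP-D3(BJ)/def2-SVP in the gas phase wherever nothing else is named, with each barrier counted from the complex of the two partners. Beside that, by bond order is meant the Wiberg bond order in the IAO basis.

How long are C2-C1 and N3-C6 near the opening of the stretch in which they change? 3% into the stretch of the path in which the bonds change, the electronic energy at B3LYP-D3(BJ)/def2-SVP in the gas phase stands at 7.9 kcal/mol above the complex of the two partners; C2-C1 is 2.62 Å long (bond order 0.07), N3-C6 is 2.67 Å long (0.05).

At the transition state the reacting atoms form a ring of five atoms. Where on the path does that transition state lie? The transition state lies at 32% of the stretch of the path in which the bonds change.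

How high does that saddle point stand? The climb to it comes out as a barrier of 13.2 kcal/mol in electronic energy above the complex of the two partners at B3LYP-D3(BJ)/def2-SVP in the gas phase. Beside it stands a barrier of 14.1 kcal/mol in electronic energy above the complex of the two partners at ωB97M-V/def2-TZVP//B3LYP-D3(BJ)/def2-SVP in the gas phase. The path runs in one stage.

How far have the two forming bonds changed at that saddle point, by bond order? The two forming bonds have made 24% of their change in bond order at the transition state, on average: by that measure (under 40% early, over 60% late) it is early; where it lies on the way, in per cent of the stretch, is another measure.

Now back to C2-C1 and N3-C6, and to the atoms that they join. What are their lengths and bond orders near the close of the stretch? 98% into the stretch of the path in which the bonds change, the electronic energy at B3LYP-D3(BJ)/def2-SVP in the gas phase stands at 39.9 kcal/mol below the complex of the two partners; C2-C1 is 1.55 Å long (bond order 1.00), N3-C6 is 1.54 Å long (0.99). At 98% of that stretch the path is not yet at its end: the energy there lies 14.4 kcal/mol above the minimum at the product end of the path. The calculation gives a -54.3 kcal/mol reaction energy in electronic energy between the minima at the two ends of the path at B3LYP-D3(BJ)/def2-SVP in the gas phase.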